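Student: When this nitrile oxide meets this cyano compound, how high is the barrier, and where on the path does the transition state lie?

Tutor: Let us take it slowly and begin with the two drawings. The first partner is `C[C:1]#[N+:3][O-:9]`. A methyl group sits on C1, C1 is joined by a triple bond to N3, and N3 carries O9. N3 bears a formal positive charge and O9 a formal negative charge. The second partner is `C1COC([C:2]#[N:5])O1`. Here C2 is joined by a triple bond to N5, and on C2 sits a saturated ring of five atoms, attached through the ring carbon that stands between the two ring oxygens. That ring is the one substituent on the cyano group, just as the methyl group is the one substituent on C1.

Now look at the other side of the arrow: `C[c:1]1[n:3][o:9][c:2](C2OCCO2)[n:5]1`. Walk around its new ring and you meet C1, N3, O9, C2 and N5, five atoms, and then C1 again. The methyl group is still on C1, and the ring with the two oxygens is still on C2. C1 takes N5 as a new neighbour, and C2 takes O9. Comparing the two sides, two bonds form: C1-N5 and O9-C2.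

The step drawn here, read from left to right, is a 1,3-dipolar cycloaddition of a nitrile oxide to a cyano group.

From here we need the calculation, and two conventions go with it. Unless something else is named, an energy here is an electronic energy at B3LYP-D3(BJ)/def2-SVP in the gas phase and a barrier is counted from the complex of the two partners. Bond orders are Wiberg bond orders in the IAO basis and charges are IAO charges.

Start with the two pairs of atoms that the product joins, C1 with N5 and O9 with C2. At 26% of the stretch of the path in which the bonds change, the electronic energy at B3LYP-D3(BJ)/def2-SVP in the gas phase is 17.1 kcal/mol above the complex of the two partners, with C1-N5 at 2.16 Å (bond order 0.22), O9-C2 at 2.20 Å (0.19).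

Where does the transition state lie? The transition state comes at 33% of the stretch of the path in which the bonds change. How high does it stand? The calculation gives a barrier of 17.6 kcal/mol in electronic energy above the complex of the two partners at B3LYP-D3(BJ)/def2-SVP in the gas phase, beside a barrier of 18.2 kcal/mol in electronic energy above the complex of the two partners at ωB97M-V/def2-TZVP//B3LYP-D3(BJ)/def2-SVP in the gas phase.

How far have the two forming bonds come at that point? Early or late is judged here by the bond orders: on average the two forming bonds have come 23% of their way at the transition state (early under 40%, late over 60%), which makes it early; the place on the way, in per cent of the stretch, is a second measure. The path runs in one stage.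

Now look again at C1-N5 and O9-C2. At 74% of the stretch of the path in which the bonds change, the electronic energy at B3LYP-D3(BJ)/def2-SVP in the gas phase is 11.1 kcal/mol below the complex of the two partners, with C1-N5 at 1.59 Å (bond order 0.94), O9-C2 at 1.75 Å (0.74). At 74% of that stretch the path is not yet at its end: the energy there lies 38.6 kcal/mol above the minimum at the product end of the path. For the step as drawn, the calculation finds a -49.7 kcal/mol reaction energy in electronic energy between the minima at the two ends of the path at B3LYP-D3(BJ)/def2-SVP in the gas phase.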